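A: Take `O=[C:1]1[O:10][C@@H:8]2[CH:9]=[CH:2][C@@:7]1(Cl)[CH:5]=[C:6]2c1ncco1`. C7 carries the chlorine and is bonded to the carbonyl carbon C1. C8 carries a hydrogen and the ring oxygen O10. C6, next to C8, carries the oxazole ring, and C5 links C6 to C7.

B: And the step as a whole?

A: `O=[C:1]1[O:10][C@@H:8]2[CH:9]=[CH:2][C@@:7]1(Cl)[CH:5]=[C:6]2c1ncco1>>O=[C:1]=[O:10].Cl[c:7]1[cH:2][cH:9][cH:8][c:6](-c2ncco2)[cH:5]1`. The bonds C7-C1 and C8-O10 break, carbon dioxide leaves, and the six-membered ring left behind is a benzene ring. The step drawn here, read from left to right, is a retro-Diels-Alder loss of carbon dioxide from the bicyclic adduct of a 2-pyrone and an alkyne.

B: What would one expect from these structures alone?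

A: The forecaster reasoned that the new benzene ring and the release of a very stable small molecule would make the step strongly exothermic. It expected an early transition state from that.

B: And the two breaking bonds?

A: The forecaster judged C8-O10 to be the weaker of the two. It expected positive character to build on C8, and mistakenly counted on conjugation to the oxazole ring on C6: such a charge can spread to C5 and C2, but not into a group on C6, the middle carbon of an allyl unit. The forecaster pictured C8-O10 lengthening first and C7-C1 following. Both bonds should break through a single transition state with no intermediate.

B: And the height of the barrier?

A: The forecaster guessed a figure for it. It reasoned that the gain of the benzene ring would bring the barrier below those of ordinary retro-cycloadditions.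

B: Then the calculation.

A: Unless something else is named, an energy here is an electronic energy at B3LYP-D3(BJ)/def2-SVP in the gas phase, and a barrier is counted from the minimum at the reactant end of the path. By bond order is meant the Wiberg bond order in the IAO basis. Look at C7-C1 and C8-O10. At 25% of the stretch of the path in which the bonds change the electronic energy at B3LYP-D3(BJ)/def2-SVP in the gas phase is 12.6 kcal/mol above the minimum at the reactant end of the path, with C7-C1 at 1.77 Å (bond order 0.65), C8-O10 at 1.77 Å (0.62).

B: Where does the transition state lie?

A: The transition state comes at 35% of the stretch of the path in which the bonds change. The blind forecast that the transition state would be early does not hold: the two breaking bonds have made 41% of their change in bond order at the transition state, on average: by that measure (under 40% early, over 60% late) it is central; where it lies on the way, in per cent of the stretch, is another measure.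

B: Do C8-O10 and C7-C1 change together or one after the other?

A: C8-O10 reaches half of its change at 38% of the stretch of the path in which the bonds change. C7-C1 reaches half of its change at 44% of that stretch. The blind forecast that C8-O10 would change before C7-C1 along the path has the numbers leaning in its favour: they put C8-O10 ahead, though not by enough on every measure for a firm call.

B: How many stages does the path have?

A: The forecast that the path would run in one stage holds: the path has a single stage.

B: How high is the climb?

A: The calculation gives a barrier of 18.6 kcal/mol in electronic energy above the minimum at the reactant end of the path at ωB97M-V/def2-TZVP//B3LYP-D3(BJ)/def2-SVP in the gas phase. Beside it stands a barrier of 14.0 kcal/mol in electronic energy above the minimum at the reactant end of the path at B3LYP-D3(BJ)/def2-SVP in the gas phase. The blind forecast of 27.0 kcal/mol for the barrier in electronic energy above the minimum at the reactant end of the path at B3LYP-D3(BJ)/def2-SVP in the gas phase was 13.0 kcal/mol too high.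

B: And C7-C1 and C8-O10 further along?

A: At 73% of the stretch of the path in which the bonds change the electronic energy at B3LYP-D3(BJ)/def2-SVP in the gas phase is 7.8 kcal/mol below the minimum at the reactant end of the path, with C7-C1 at 2.21 Å (bond order 0.16), C8-O10 at 2.12 Å (0.10). The point at 73% of that stretch is not the path's end: its energy stands 52.1 kcal/mol above the minimum at the product end of the path. Computed end to end, the step has a reaction energy of -59.9 kcal/mol in electronic energy between the minima at the two ends of the path at B3LYP-D3(BJ)/def2-SVP in the gas phase.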